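On seeing the two structures, the forecaster thought that the nitro group and the trifluoromethyl group would drain the alkene of electrons. The step in question is `O=c1o[cH:8][cH:4][cH:1][cH:7]1.O=[N+]([O-])/[CH:2]=[CH:6]/C(F)(F)F>>O=C1O[C@H:8]2[CH:4]=[CH:1][C@@H:7]1[C@@H:6](C(F)(F)F)[C@@H:2]2[N+](=O)[O-]`. The step drawn here, read from left to right, is a Diels-Alder reaction of a 2-pyrone with an alkene. Partner A is `O=c1[cH:7][cH:1][cH:4][cH:8]o1`, which bears C1, C4, C7 and C8, and partner B is `O=[N+]([O-])/[CH:2]=[CH:6]/C(F)(F)F`, which bears C2 and C6.

In partner A the ring has six atoms, with the ring oxygen on C8 and the carbonyl carbon on C7. In partner B the nitro group stands on C2 and the trifluoromethyl group on C6. Two bonds form, C7-C6 and C8-C2. C1-C4 rises to a double bond, while C7-C1, C4-C8 and C6-C2 each drop to a single bond.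

The forecaster reasoned that so strongly activated an alkene should ease the climb, even though the ring would give up part of its delocalization. Attack on a nitroalkene was expected at the carbon beta to the nitro group, since negative charge could then spread onto the nitro oxygens. The forecaster concluded that C7-C6 should be much more developed at the transition state than C8-C2, and that C8-C2 should be noticeably the longer of the two. It judged that the trifluoromethyl group on C6 would leave that ordering standing. The forecaster reasoned that a step releasing energy, with both forming bonds only partly made, would put the transition state in the middle of the path.

In the calculation the saddle point has a single imaginary frequency of 431i cm-1, and the path runs in one stage. At the carbon that carries the trifluoromethyl group, the optimised structure has C7-C6 at 2.16 Å at the transition state. The forecast of 2.15 Å for C7-C6 proved 0.01 Å too short, which counts as a hit. The bond to the nitro carbon comes next, with C8-C2 at 2.25 Å. The forecast of 2.55 Å for C8-C2 proved 0.30 Å too long. For scale, the path ends with C7-C6 at 1.56 Å at the product end of the path and C8-C2 at 1.55 Å. Turning to the motion at the saddle point, C7-C6 makes up 47% of the stretching of the two forming bonds in the imaginary mode, while C8-C2 makes up 53% of the stretching of the two forming bonds in the imaginary mode.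

Charges are IAO charges and bond orders are Wiberg bond orders in the IAO basis, at B3LYP-D3(BJ)/def2-SVP. How far have the new bonds come by the saddle point? The structure there has a C7-C6 bond order of 0.41 at the transition state and a C8-C2 bond order of 0.32. C7-C6 has covered 43% of the way to its product bond order, and C8-C2 has covered 34% of the way to its product bond order. Around the ring the calculation has a C1-C4 bond order of 1.49, a C7-C1 bond order of 1.33 and a C4-C8 bond order of 1.35. The old alkene link comes in with a C6-C2 bond order of 1.40. Charge moves between the partners on the way up: partner A has given up 0.18 e of charge at the transition state, and partner B has taken up 0.18 e of charge at the transition state. The two forming bonds have made 38% of their change in bond order on average at the transition state, with a synchronicity of 0.88 at the transition state. The blind forecast that the transition state would be central does not hold: this is an early transition state.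

Now to energy, starting with what it takes to bring the two partners into their saddle-point shapes. Unless the sentence names something else, read every energy as electronic energy at ωB97M-V/def2-TZVP on geometries from B3LYP-D3(BJ)/def2-SVP in the gas phase and every barrier as measured from the separated molecules. The 19.9 kcal/mol of electronic energy to distort partner A, the 14.7 kcal/mol of electronic energy to distort partner B and the electronic interaction energy of -25.2 kcal/mol between them add up to the barrier of 9.4 kcal/mol in electronic energy above the separated molecules at B3LYP-D3(BJ)/def2-SVP in the gas phase. Across the whole step the calculation arrives at a reaction energy that comes to -34.6 kcal/mol in electronic energy between the separate, relaxed molecules of the two sides at ωB97M-V/def2-TZVP//B3LYP-D3(BJ)/def2-SVP in the gas phase. As for the height of the climb itself, with the saddle point and the minima on both sides kept as optimised at B3LYP-D3(BJ)/def2-SVP, the barrier in electronic energy above the separated molecules in the gas phase comes to 9.4 kcal/mol at B3LYP-D3(BJ)/def2-SVP, 21.1 kcal/mol at B3LYP/6-31G(d), 9.3 kcal/mol at B3LYP-D3(BJ)/6-31G(d), 16.3 kcal/mol at ωB97X-D/6-311+G(d,p) and 15.5 kcal/mol at ωB97M-V/def2-TZVP. The blind forecast of 18.0 kcal/mol for the barrier in electronic energy above the separated molecules at ωB97M-V/def2-TZVP//B3LYP-D3(BJ)/def2-SVP in the gas phase proved 2.5 kcal/mol too high.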